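`C1CN(CCN1c1nc(n[c:3](c1SC)[Cl:7])N)C.c1[n-:6]ccc1`

Two bonds are at stake here, C3-N6 and C3-Cl7, and you can read both off the drawing: `C1CN(CCN1c1nc(n[c:3](c1SC)[Cl:7])N)C.c1[n-:6]ccc1>>CN1CCN(CC1)c1nc(n[c:3](c1SC)-[n:6]1cccc1)N.[Cl-:7]`. C3-N6 forms and C3-Cl7 breaks. In kind, the step is an attack of an anionic nucleophile on an aromatic carbon that carries a halogen.

What sits around the reacting atoms? The substrate's ring has six atoms, two of them nitrogen. C3 carries Cl7, and one of its ring neighbours is a ring nitrogen. Its other neighbour is the carbon with the methylthio group, and the next carbon along carries the methylpiperazine ring. The amino group stands on the ring carbon between the two ring nitrogens. The pyrrolide is a five-membered ring. Its formal negative charge sits on N6.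

So what do you want to know? How long are the two bonds at the transition state, what are their bond orders, which partner gives up charge, and how high is the step?

Take the lengths. The optimised transition state has 2.12 Å for C3-N6 and 1.76 Å for C3-Cl7 in the transition structure. Set that beside the two outer pictures: the reactant shows C3-Cl7 of length 1.75 Å at the start of the path, and the product shows C3-N6 at 1.41 Å at the end of the path.

Now the bonds themselves. To read them, note that GFN2-xTB supplied charges and Wiberg bond orders. At the saddle point you find C3-N6 with a bond order of 0.32 at the saddle point, alongside C3-Cl7 with a bond order of 0.93.

Which way has charge gone? In the calculation, the pyrrolide has given up charge at the saddle point, and the substrate has taken up charge at the transition state.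

Now for the energies. The neural network potential OrbMol v2 supplied both geometries and energies. For the numbers that come next, barriers start from the partners' complex, in gas-phase free energy (Grimme's treatment of low modes, at 298 K and 1 atm), save where noted.

How high is the step? The computation shows a barrier that comes to 9.8 kcal/mol. The barrier comes from a single starting conformer.

And where does the step finish, with N6 on C3 and chloride set free? The computed product side comes with a -34.9 kcal/mol reaction energy between the two end minima, where the products remain together as one complex. The potential was fitted to ωB97M-V/def2-TZVPD. To match DFT on steps of this kind, the energy of the saddle point was lowered by three tenths of a kcal/mol.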